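How do I get from this step's structures to its reaction energy, and what correction belongs between its two kinds of energy?

Start with what the drawing shows at the reacting atoms. The alkene `CC(C)C[CH:3]=[CH2:4]` has an isobutyl group on C3, and its other alkene carbon, C4, is a bare methylene end. Nitrous oxide `[N-:1]=[N+:5]=[O:8]` is a chain of three atoms: terminal N1 bears the formal negative charge, central N5 bears the formal positive charge, and O8 stands at the other end. The reaction as drawn is `[N-:1]=[N+:5]=[O:8].CC(C)C[CH:3]=[CH2:4]>>CC(C)C[C@H:3]1[O:8][N:5]=[N:1][CH2:4]1`.

As drawn, from left to right, this step is a 1,3-dipolar cycloaddition of nitrous oxide to an alkene.

The product `CC(C)C[C@H:3]1[O:8][N:5]=[N:1][CH2:4]1` is one neutral molecule with a five-membered ring of one oxygen, two nitrogens and two carbons. Two bonds form: O8-C3 at the carbon with the isobutyl group, and N1-C4 at the methylene end. C3-C4 drops to a single bond, and O8-N5 drops to a single bond. The formal charges on N1 and N5 are gone on the product side. C3 is a stereocentre in the product, drawn as one configuration.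

Throughout this class two molecules become one; both reaction energies are taken between the separate, relaxed molecules of the two sides, the reactant side's energy being taken off the product side's; geometries, harmonic frequencies and energies are all computed at B3LYP-D3(BJ)/def2-SVP in the gas phase; 298.15 K, every species an ideal gas at 1 atm. A correction of +14.3 kcal/mol leads from this step's reaction energy of -9.2 kcal/mol in electronic energy to 5.1 kcal/mol in free energy. The entropy term alone comes to +12.1 kcal/mol: the product is one molecule where two moved and turned freely, and that motion is now vibration; beside the entropy term stands +2.2 kcal/mol of zero-point energy and thermal enthalpy. Over 22,021 computed steps of every class in which two molecules become one (up to 28 non-hydrogen atoms), the middle one of the corrections is +18.1 kcal/mol; four in five stay between +16.1 kcal/mol and +19.7 kcal/mol; where no class is known, add 18.1 kcal/mol to the electronic reaction energy and keep a margin of 2.0 kcal/mol. That margin comes from the classes counted, most of them cycloadditions, and does not hold for every class: many steps that join two molecules add only about 15 kcal/mol. In this one class 152 steps are counted: median correction +14.3 kcal/mol, four fifths of them between +13.6 kcal/mol and +15.3 kcal/mol; this step's own correction lies inside that range. The class's rule gives a further step's reaction energy in free energy as its electronic reaction energy plus 14.3 kcal/mol, give or take 1.0 kcal/mol, as far as that range reaches from the median; it is the correction's spread that the margin measures: how accurate the reaction energy is at this level is another matter. On this step the coarser rule gives 8.9 kcal/mol against 5.1 kcal/mol computed: 3.8 kcal/mol apart, outside the coarser rule's margin of 2.0 kcal/mol. With the class's median, -9.2 kcal/mol plus 14.3 kcal/mol, the estimate for this step, 5.1 kcal/mol, meets the computed value to the tenth; here the class's rule comes nearer.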